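How high is the barrier of this step, and what happens to that number when I change the level of theory?

Start with the ring in which the bonds change: at the saddle point of `C[C:6](C)=[CH:5][CH:3]=[O:2].C1C[CH:9]=[CH:1]1>>C[C:6]1(C)[CH:5]=[CH:3][O:2][C@H:9]2CC[C@@H:1]12`, the reacting atoms form a ring of six atoms, C6, C5, C3, O2, C9 and C1. Now read the drawing. C6 carries two methyl groups and is double-bonded to C5, C5 is joined to C3, and C3 is double-bonded to O2. C1 and C9 are the two doubly bonded carbons of a ring of four carbons. Two bonds form, C6-C1 and O2-C9. C6-C5, C3-O2 and C1-C9 each drop to a single bond, and C5-C3 rises to a double bond. The step drawn here, read from left to right, is a hetero-Diels-Alder reaction of a heterodiene with an alkene.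

The saddle point and the minima on both sides were optimised at B3LYP-D3(BJ)/def2-SVP, and every other level here is a single point on those geometries. How high does the saddle point stand, and where do the products lie? The level is B3LYP-D3(BJ)/def2-SVP in the gas phase, the energies are given in electronic energy and a barrier is counted from the separated molecules, unless something else is named. The calculation gives the step an 18.2 kcal/mol barrier above the separated molecules, in electronic energy at B3LYP-D3(BJ)/def2-SVP in the gas phase. Beside that barrier stands a -32.2 kcal/mol reaction energy between the separate, relaxed molecules of the two sides, in electronic energy at B3LYP-D3(BJ)/def2-SVP in the gas phase.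

What do the other levels give? Begin with B3LYP/6-31G(d), which yields a 27.9 kcal/mol barrier above the separated molecules, in electronic energy at B3LYP/6-31G(d)//B3LYP-D3(BJ)/def2-SVP in the gas phase. Its companion for the two sides is a -22.9 kcal/mol reaction energy between the separate, relaxed molecules of the two sides, in electronic energy at B3LYP/6-31G(d)//B3LYP-D3(BJ)/def2-SVP in the gas phase. From B3LYP-D3(BJ)/def2-SVP to B3LYP/6-31G(d)//B3LYP-D3(BJ)/def2-SVP the barrier, counted from the separated molecules, rises by 9.7 kcal/mol; both barriers are in electronic energy in the gas phase.

Now change the basis set of that level and look at B3LYP/def2-SVP. Here the saddle point comes out with a 28.1 kcal/mol barrier above the separated molecules, in electronic energy at B3LYP/def2-SVP//B3LYP-D3(BJ)/def2-SVP in the gas phase. The two sides are separated by a -23.4 kcal/mol reaction energy between the separate, relaxed molecules of the two sides, in electronic energy at B3LYP/def2-SVP//B3LYP-D3(BJ)/def2-SVP in the gas phase. From B3LYP-D3(BJ)/def2-SVP to B3LYP/def2-SVP//B3LYP-D3(BJ)/def2-SVP the barrier, counted from the separated molecules, rises by 9.9 kcal/mol; both barriers are in electronic energy in the gas phase.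

Return to the level of the geometries and change only its basis set: what does B3LYP-D3(BJ)/def2-TZVP say? On those same geometries, this level yields a 21.4 kcal/mol barrier above the separated molecules, in electronic energy at B3LYP-D3(BJ)/def2-TZVP//B3LYP-D3(BJ)/def2-SVP in the gas phase. Next to it we have a -26.2 kcal/mol reaction energy between the separate, relaxed molecules of the two sides, in electronic energy at B3LYP-D3(BJ)/def2-TZVP//B3LYP-D3(BJ)/def2-SVP in the gas phase. From B3LYP-D3(BJ)/def2-SVP to B3LYP-D3(BJ)/def2-TZVP//B3LYP-D3(BJ)/def2-SVP the barrier, counted from the separated molecules, rises by 3.2 kcal/mol; both barriers are in electronic energy in the gas phase.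

Keep that basis set and take another functional, in PBE0-D3(BJ)/def2-TZVP. This level yields a 19.2 kcal/mol barrier above the separated molecules, in electronic energy at PBE0-D3(BJ)/def2-TZVP//B3LYP-D3(BJ)/def2-SVP in the gas phase. For the two sides there is a -35.7 kcal/mol reaction energy between the separate, relaxed molecules of the two sides, in electronic energy at PBE0-D3(BJ)/def2-TZVP//B3LYP-D3(BJ)/def2-SVP in the gas phase. From B3LYP-D3(BJ)/def2-SVP to PBE0-D3(BJ)/def2-TZVP//B3LYP-D3(BJ)/def2-SVP the barrier, counted from the separated molecules, moves by 1.0 kcal/mol: the two values count as about the same; both barriers are in electronic energy in the gas phase.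

One level remains, M06-2X/6-31G(d). The calculation arrives at a 20.2 kcal/mol barrier above the separated molecules, in electronic energy at M06-2X/6-31G(d)//B3LYP-D3(BJ)/def2-SVP in the gas phase. Alongside it stands a -38.7 kcal/mol reaction energy between the separate, relaxed molecules of the two sides, in electronic energy at M06-2X/6-31G(d)//B3LYP-D3(BJ)/def2-SVP in the gas phase. From B3LYP-D3(BJ)/def2-SVP to M06-2X/6-31G(d)//B3LYP-D3(BJ)/def2-SVP the barrier, counted from the separated molecules, rises by 2.0 kcal/mol; both barriers are in electronic energy in the gas phase.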